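A: Here is the drawing: `C#CCOc1cccc(-c2cc(-c3ccc(OC[C:6]#[CH:2])cc3)nc(-c3ccccc3)n2)c1.C1CCC([N:3]=[N+:7]=[N-:1])CC1>>C#CCOc1cccc(-c2cc(-c3ccc(OC[c:6]4[cH:2][n:3](C5CCCCC5)[n:7][n:1]4)cc3)nc(-c3ccccc3)n2)c1`. In the substrate, C2 is the terminal alkyne carbon and bears a hydrogen. C6 bears a methylene group, and that methylene is bonded to an ether oxygen on a benzene ring. In the azide, N3 bears the cyclohexyl ring, N7 is the central nitrogen and N1 the terminal one.

B: The substrate carries a second alkyne arm, on the other benzene ring. Is that arm touched?

A: The product retains it unchanged. A pyrimidine ring with a phenyl group lies between the two arms, and neither of those rings changes between the drawn sides.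

B: Then what has to change at the reacting atoms?

A: C2-N3 forms and C6-N1 forms. The product carries a new five-membered ring of two carbons and three nitrogens, and C2 keeps its hydrogen. This is a cycloaddition of an azide to a terminal alkyne that gives the 1,4-triazole.

B: Two things are open. How long are C2-N3 and C6-N1 in the transition state, and is one of them shorter? And how much bonding do they carry there?

A: In the optimised structure, C2-N3 in the transition state, 2.12 Å, is shorter than C6-N1, 2.17 Å.

B: What are the same distances in the product?

A: The computation gives C2-N3 measuring 1.35 Å in the path's last minimum and a C6-N1 distance of 1.36 Å at the product end.

B: Now the bonding.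

A: Here, GFN2-xTB gave both the charges and the Wiberg bond orders. The transition state has a bond order of 0.26 for C2-N3 at the saddle point and a bond order of 0.25 for C6-N1.

B: What about the bonds inside the alkyne and the azide?

A: The alkyne shows a bond order of 2.60 for C2-C6. The azide shows a bond order of 1.49 for N3-N7 and a bond order of 2.07 for N7-N1.

B: That leaves the energies. How high is the step, and where does it finish?

A: For these, values are gas-phase electronic energy, counted from the isolated molecules. The energies and structures were obtained with OrbMol v2, which is a neural network potential. The potential was built to copy ωB97M-V with def2-TZVPD. A small network trained on related steps at the potential's target DFT level corrected geometries and energies alike. The climb comes out as a barrier of 18.4 kcal/mol. The path started from a single starting conformer.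

B: And the finish?

A: The step closes with an energy of reaction of -76.9 kcal/mol between the separate, relaxed molecules of the two sides.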